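I start with the drawing: `C[C:7]#[N+:5][CH2-:1].C[C:6]#[C:4]C(F)(F)F>>C[C:7]1=[N:5][CH2:1][C:6](C)=[C:4]1C(F)(F)F`. The molecule `C[C:7]#[N+:5][CH2-:1]` has a methylene end at C1, then N5, then C7, which carries a methyl group. The alkyne `C[C:6]#[C:4]C(F)(F)F` has a methyl group on C6 and a trifluoromethyl group on C4. In the other member the alkyne is `CC[C:4]#[C:6]C`, with the methyl group again on C6 and an ethyl group on C4. Two bonds form in both members, C7-C4 and C1-C6. The one change sits directly on C4, an atom that gains a bond. C6 is its neighbour in the triple bond. Nothing else differs.

The forecaster saw these structures and made its case. The forecaster reasoned that the alkyne with the ethyl group would give little orbital interaction. The forecaster reasoned that a trifluoromethyl group would strongly lower the empty pi orbital of the alkyne. It reasoned that the triple bond would polarize and leave C6 electron-poor. The forecaster expected the nucleophilic C1 to attack there, with the electrophilic C7 bonding to C4. The forecaster concluded that the trifluoromethyl member should have the lower barrier. It also judged how wide the gap should be.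

The level is ωB97M-V/def2-TZVP//B3LYP-D3(BJ)/def2-SVP in the gas phase, the energies are given in electronic energy and a barrier is counted from the separated molecules, unless something else is named. On the direction of the effect: the blind forecast that the trifluoromethyl member would have the lower barrier holds: the barrier in electronic energy above the separated molecules at ωB97M-V/def2-TZVP//B3LYP-D3(BJ)/def2-SVP in the gas phase for the trifluoromethyl member, 3.3 kcal/mol, is lower than that for the ethyl member, 11.5 kcal/mol. The blind forecast of 5.0 kcal/mol for the gap by which the trifluoromethyl member would lie below the other, both barriers taken in electronic energy above the separated molecules at ωB97M-V/def2-TZVP//B3LYP-D3(BJ)/def2-SVP in the gas phase, came out 3.2 kcal/mol too small. The barrier in electronic energy above the separated molecules at ωB97M-V/def2-TZVP//B3LYP-D3(BJ)/def2-SVP in the gas phase of the trifluoromethyl member lies 8.2 kcal/mol below that of the ethyl member.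

I turn to the two transition states. The charges are IAO charges and the bond orders are of Wiberg's kind, in the IAO basis, at B3LYP-D3(BJ)/def2-SVP. I take the bond at the changed atom now, C7-C4. C7-C4 at the transition state of the ethyl member, 2.44 Å, and that bond at the transition state of the trifluoromethyl member, 2.43 Å, are about the same. Then the bond at its neighbour, C1-C6. C1-C6 at the transition state of the ethyl member, 2.51 Å, is shorter than that bond at the transition state of the trifluoromethyl member, 2.64 Å. How evenly do the two bonds move in each member? C1-C6 and C7-C4 are about equally far along at the transition state of the ethyl member. At the transition state of the trifluoromethyl member, C1-C6 and C7-C4 are about equally far along. Where on the path does the saddle point sit? The transition state is early in both members. And where does the step end? The reaction energy in electronic energy between the separate, relaxed molecules of the two sides at ωB97M-V/def2-TZVP//B3LYP-D3(BJ)/def2-SVP in the gas phase for the trifluoromethyl member, -100.6 kcal/mol, is lower than that for the ethyl member, -94.7 kcal/mol.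

I go back to the saddle points and read the charges atom by atom. At the changed carbon, the charge on C4 at the transition state of the ethyl member, -0.08 e, is more positive than that at the transition state of the trifluoromethyl member, -0.16 e. At its new bonding partner, the charge on C7 at the transition state of the trifluoromethyl member, 0.07 e, is more positive than that at the transition state of the ethyl member, 0.04 e. At the methylene end, the charge on C1 at the transition state of the trifluoromethyl member, -0.28 e, is more negative than that at the transition state of the ethyl member, -0.25 e. Then the remaining alkyne carbon: the charge on C6 at the transition state of the trifluoromethyl member, -0.01 e, is more positive than that at the transition state of the ethyl member, -0.09 e. Does the barrier go with the charge on C6 in this pair?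

In this pair the lower barrier in electronic energy above the separated molecules at ωB97M-V/def2-TZVP//B3LYP-D3(BJ)/def2-SVP in the gas phase goes with the less negative charge on C6 at the transition state.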